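`CC(C)(C)[C:2]1=[C:4](C)[N:9](C)[C:6](=[O:3])[C:8]1=O`

As drawn, N9 carries a methyl group, its neighbour C4 another methyl group, and C2 a tert-butyl group, while C6 and C8 each carry a doubly bonded oxygen, O3 being the one on C6. The full step: `CC(C)(C)[C:2]1=[C:4](C)[N:9](C)[C:6](=[O:3])[C:8]1=O>>CC(C)(C)[C:2](/[C:4](C)=[N:9]/C)=[C:8]=O.[C-:6]#[O+:3]`. The step drawn here, read from left to right, is a loss of carbon monoxide from a pyrrole-2,3-dione to an imidoylketene. The reactant `C[C:4]1=[C:2](C(C)(C)C)[C:8](=O)[C:6](=[O:3])[N:9]1C` is a five-membered ring of C2, C4, N9, C6 and C8, with a double bond between C2 and C4. The product side holds two molecules: the imidoylketene `C/[N:9]=[C:4](\C)[C:2](=[C:8]=O)C(C)(C)C`, an open chain, and carbon monoxide `[C-:6]#[O+:3]`, made up of C6 and O3. Two bonds break, N9-C6 and C6-C8, and these are the two ring bonds at C6. No new bond joins a pair of atoms that were unbonded in the reactant. O3 is the one partner of C6 on the product side, and C6-O3 is drawn there as a triple bond, with a formal minus charge on C6 and a formal plus charge on O3. N9-C4 rises to a double bond, C2-C4 drops to a single bond, and C8-C2 rises to a double bond. C8 ends up with two double bonds, one to C2 and one to its oxygen. Each reaction energy is taken between the separate, relaxed molecules of the two sides; the geometries come from B3LYP-D3(BJ)/def2-SVP and stay the same at both levels; the energies are electronic, in the gas phase. This step's reaction energy reads 37.2 kcal/mol at B3LYP/def2-SVP and 41.0 kcal/mol at B3LYP-D3(BJ)/def2-SVP; that is a shift of +3.8 kcal/mol. Within the class, over 226 counted steps, shifts run from +3.4 kcal/mol to +4.2 kcal/mol in eight cases of ten, with a median of +3.9 kcal/mol; this step, one of those counted, lies inside that span. For a further step in this class, add 3.9 kcal/mol to the value at B3LYP/def2-SVP, and the result estimates that step's reaction energy at B3LYP-D3(BJ)/def2-SVP, usually to within 0.5 kcal/mol, as far as that span reaches from the median; what the margin covers is the shift's spread among the counted steps, not the error of either level. Worked on this step, 37.2 kcal/mol plus 3.9 kcal/mol makes 41.1 kcal/mol; the calculation at B3LYP-D3(BJ)/def2-SVP has 41.0 kcal/mol; the two values lie 0.1 kcal/mol apart, inside the margin.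

How often such an estimate holds was counted on some computed cases of the class; for further cases it may hold less often.

For steps of this kind the more reliable ωB97M-V/def2-TZVP puts the reaction energy about 11 kcal/mol lower than B3LYP-D3(BJ)/def2-SVP does, which would make it about +30 kcal/mol for this step.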